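For the reaction `CC(=O)[C@@:6]1([O:2][C:3](C)=[O:4])CCCC[CH2:1]1>>C[C:3]([OH:4])=[O:2].CC(=O)[C:6]1=[CH:1]CCCC1`, which bonds have to be made and broken, what is the barrier of this step in two kinds of calculation, and what does that give for a next step of its class?

The step drawn here, read from left to right, is an ester pyrolysis (syn elimination of an acid from a carboxylic or carbonic ester).

One bond has to be made, H1-O4, and two have to be broken, H1-C1 and C6-O2; three further bonds change their order. The reactant `C[C:3](=[O:4])[O:2][C:6]1(C(C)=O)CCCC[CH2:1]1` is built on a saturated carbon ring of six atoms. C6 is the ring carbon that bears no hydrogen: beyond its two ring neighbours it carries an acetyl group, joined through carbon, and the ester oxygen O2. O2 links C6 to C3, and C3 carries a methyl group and the doubly bonded oxygen O4. C1 is the ring methylene next to C6, and H1 is one of its two hydrogens. The acetyl group and the four other ring methylene groups carry no reacting atom. H1 leaves C1 and arrives on O4, while C6-O2 breaks on the other side of the ester group. C3-O4 drops to a single bond, O2-C3 rises to a double bond, and C1-C6 rises to a double bond. At the saddle point the reacting atoms H1, O4, C3, O2, C6 and C1 form a ring of six atoms, and the carbonyl of the acetyl group on C6 lies s-cis to the forming C1-C6 double bond. Two molecules result: acetic acid `C[C:3](=[O:2])[OH:4]`, with the former H1 now on O4, and the ketone `CC(=O)[C:6]1=[CH:1]CCCC1`, whose ring holds a new double bond with the acetyl group on C6 and one hydrogen on C1.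

Barriers from the reactant at its lowest located minimum, in electronic energy, in the gas phase, on geometries optimised at B3LYP-D3(BJ)/def2-SVP.

44.5 kcal/mol at B3LYP/def2-SVP, 44.1 kcal/mol at B3LYP-D3(BJ)/def2-SVP: this step's barrier moves by -0.4 kcal/mol between the two.

Eight of ten of the 151 steps of its class computed alike show a move between -1.1 kcal/mol and +0.7 kcal/mol, with a median of -0.2 kcal/mol: this step lies inside that span.

A small median move, -0.2 kcal/mol: what counts on a next step of this class computed alike is the allowance, 0.9 kcal/mol around the barrier at B3LYP/def2-SVP with the median added: it held in eight of ten or more of these steps.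

On this step itself 44.5 kcal/mol with the median added gives 44.3 kcal/mol, 0.2 kcal/mol from the 44.1 kcal/mol at B3LYP-D3(BJ)/def2-SVP: within that allowance; with nothing added the two barriers lie 0.4 kcal/mol apart; this step is one of the 151 steps counted.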